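`O=[N+]([O-])c1ccc([C:1]#[N+:5][CH2-:6])cc1.FC(F)(F)[N:4]=[CH2:9]`

Notes to self on this step. Groups at the reacting atoms, as drawn: a phenyl ring carrying a nitro group para to C1 sits on C1 of `O=[N+]([O-])c1ccc([C:1]#[N+:5][CH2-:6])cc1`, and a trifluoromethyl group sits on N4 of `FC(F)(F)[N:4]=[CH2:9]`. The whole reaction with its labels: `O=[N+]([O-])c1ccc([C:1]#[N+:5][CH2-:6])cc1.FC(F)(F)[N:4]=[CH2:9]>>O=[N+]([O-])c1ccc([C:1]2=[N:5][CH2:6][N:4](C(F)(F)F)[CH2:9]2)cc1`. The step drawn here, read from left to right, is a 1,3-dipolar cycloaddition of a nitrile ylide to an imine.

The ylide is a chain of three labelled atoms, C1, N5 and C6, with a triple bond drawn between C1 and N5. N5 carries the formal plus charge and C6 the formal minus charge. C6 is a methylene end with two hydrogens, while C1 bears no hydrogen at all. The imine has one double bond, C9-N4. C9 is a methylene end as well, and N4 bears no hydrogen. The four atoms that take new bonds are C1 and C6 on the ylide, N4 and C9 on the imine.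

The product side holds one neutral molecule, `O=[N+]([O-])c1ccc([C:1]2=[N:5][CH2:6][N:4](C(F)(F)F)[CH2:9]2)cc1`, with no formal charge left on N5 or C6. Two bonds are new. C1-C9 forms between the aryl-bearing carbon of the ylide and the methylene carbon of the imine. C6-N4 forms between the methylene carbon of the ylide and the imine nitrogen. C9-N4 drops to a single bond. The triple bond of the ylide is drawn double on the product side, between the same two atoms. No bond is drawn as broken, and no atom leaves. The new ring has five members: C1, N5, C6, N4 and C9.

A single level serves throughout, B3LYP-D3(BJ)/def2-SVP in the gas phase, for geometries and harmonic frequencies too; throughout this class two molecules become one; both reaction energies are taken between the separate, relaxed molecules of the two sides, the reactant side's energy being taken off the product side's; free energies are for ideal gases at 298.15 K, each species at 1 atm. The electronic reaction energy of this step, -70.6 kcal/mol, becomes -51.1 kcal/mol in free energy: the correction amounts to +19.5 kcal/mol. +15.2 kcal/mol is the entropy term by itself: two freely moving molecules have become one, which trades translation and rotation for vibration; beside the entropy term stands +4.3 kcal/mol of zero-point energy and thermal enthalpy. Over all 22,021 computed steps in which two molecules become one, whatever their class, none larger than 28 non-hydrogen atoms, the correction has a median of +18.1 kcal/mol, and four in five lie between +16.1 kcal/mol and +19.7 kcal/mol; so a step of no known class is estimated by its electronic reaction energy plus 18.1 kcal/mol, with 2.0 kcal/mol as the margin. That margin comes from the classes counted, most of them cycloadditions, and does not hold for every class: many steps that join two molecules add only about 15 kcal/mol. Counting this class alone, 45 steps give a median correction of +19.3 kcal/mol, four in five between +18.7 kcal/mol and +20.1 kcal/mol; this step's own correction lies inside that range. With the class known, add 19.3 kcal/mol to a further step's electronic reaction energy to get the one in free energy, with a margin of 0.8 kcal/mol, that range's farthest reach from its median; what the margin covers is the correction's spread, not the error of a reaction energy. For this step the count of molecules alone leads to -52.5 kcal/mol, the calculation to -51.1 kcal/mol: a gap of 1.4 kcal/mol, inside the count's margin of 2.0 kcal/mol. The class's rule, worked likewise: -70.6 kcal/mol plus 19.3 kcal/mol gives -51.3 kcal/mol, 0.2 kcal/mol from the computed -51.1 kcal/mol, inside the class's margin of 0.8 kcal/mol; the nearer estimate is the class's.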